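`CO[C:4](=[O:2])[CH-:8][N+:7]#[C:1]c1ccc(C#N)cc1>>CO[c:4]1[o:2][c:1](-c2ccc(C#N)cc2)[n:7][cH:8]1`

`CO[C:4](=[O:2])[CH-:8][N+:7]#[C:1]c1ccc(F)cc1>>CO[c:4]1[o:2][c:1](-c2ccc(F)cc2)[n:7][cH:8]1`

The two reactions shown share their class: either one, taken from left to right as drawn, is a ring closure of a C-acyl nitrile ylide to an oxazole.

The 4-cyanophenyl member and the 4-fluorophenyl member share the same working part: cover the aryl ring's substituent on the two drawings and you are looking at one reaction. On the left-hand side of each stands an open chain. It begins with a methyl ester, whose carbonyl carbon C4 carries O2 as its carbonyl oxygen and is bonded to C8, a carbon with one hydrogen and a formal negative charge. C8 is bonded to N7, which carries a formal positive charge and is triple-bonded to C1, and C1 holds the aryl ring. On the right-hand side of each stands a five-membered oxazole ring made of O2, C1, N7, C8 and C4, with the methoxy group on C4 and the aryl ring on C1. The new bond is C1-O2, and it closes the ring. C4-O2 drops to a single bond, C8-C4 rises to a double bond, and C1-N7, triple on the left, is drawn double on the right. Neither formal charge remains. The one group changed is on the aryl ring: a cyano group in the 4-cyanophenyl member, a fluorine atom in the 4-fluorophenyl member. On both sides it is at the para position, across the ring from the carbon bonded to C1. That places it further off, on no atom whose bonds change and next to none.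

Either member's reaction energy is a difference between the reactant and the product, each at its lowest located minimum: right-hand side less left-hand side; gas phase and electronic energy are common to the four reaction energies; the structures of reactants and products were optimised once, at B3LYP-D3(BJ)/def2-SVP, and both levels use them; lower means further towards the negative; at 1.0 kcal/mol or less apart, two reaction energies are too close to call.

At B3LYP-D3(BJ)/def2-SVP, -25.0 kcal/mol is computed as the reaction energy of the 4-cyanophenyl member, -24.0 kcal/mol as that of the 4-fluorophenyl member: too close to call, the difference being 1.0 kcal/mol.

The 4-cyanophenyl member has a reaction energy of -22.7 kcal/mol at B3LYP-D3(BJ)/def2-TZVP, the 4-fluorophenyl member one of -21.1 kcal/mol; the 4-cyanophenyl member's reaction energy is the lower of the two, by 1.6 kcal/mol.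

On paper, the 4-fluorophenyl member's reaction forwards and the 4-cyanophenyl member's backwards add up to an exchange, whose energy is the 4-fluorophenyl member's reaction energy less the 4-cyanophenyl member's.

The step from B3LYP-D3(BJ)/def2-SVP to B3LYP-D3(BJ)/def2-TZVP changes the reaction energy of the 4-cyanophenyl member by +2.3 kcal/mol and that of the 4-fluorophenyl member by +2.9 kcal/mol; the difference was +1.0 kcal/mol and becomes +1.6 kcal/mol: a change of 0.6 kcal/mol.

The count for this class covers 40 pairs built from 41 reactions: this change of level shifts a reaction energy by 2.2 kcal/mol and the difference within a pair by 0.4 kcal/mol, median sizes; in eight pairs out of ten the difference changes by at most 0.7 kcal/mol; of 29 pairs with a lower member at B3LYP-D3(BJ)/def2-SVP, that member is still the lower at B3LYP-D3(BJ)/def2-TZVP in 28, the other one in none, and the call is too close in 1; the pairs counted for the class include this pair.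

On a further pair from this class, take the difference as it stands at B3LYP-D3(BJ)/def2-SVP and use that value at B3LYP-D3(BJ)/def2-TZVP: eight pairs out of ten stay within 0.7 kcal/mol; the lower member stays the lower in 28 of 29 pairs that can be ranked; single reaction energies are shifted at least twice as much, 2.2 kcal/mol against 0.4 kcal/mol in the median; what is measured is the change of level, not the error of either level.

For this pair the rule is off by 0.6 kcal/mol, a miss within the 0.7 kcal/mol that covers eight pairs in ten; and a ranking is possible at B3LYP-D3(BJ)/def2-TZVP (the 4-cyanophenyl member lower) but not at B3LYP-D3(BJ)/def2-SVP.

How often such an estimate holds was counted on some computed cases of the class; for further cases it may hold less often.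

On the same geometries the more reliable ωB97M-V/def2-TZVP gives reaction energies of -32.5 kcal/mol for the 4-cyanophenyl member and -30.7 kcal/mol for the 4-fluorophenyl member.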